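Start with the groups on the reacting atoms, and read them straight off the drawing: `Fc1ccc([NH2+:3][BH3-:8])cc1.C/[CH:5]=[N:4]/C>>Fc1ccc([NH:3][BH2:8])cc1.C[CH2:5][NH:4]C`. The step drawn here, read from left to right, is a transfer of two hydrogens from an amine borane to an imine.

What do you see at the nitrogen of `[BH3-:8][NH2+:3]c1ccc(F)cc1`? N3 carries a benzene ring, two hydrogens, of which H3 is the one that moves, and the boron B8, and it is drawn with a formal plus charge. The fluorine stands on the ring carbon para to N3, and it is bonded to no reacting atom. And the boron? B8 carries three hydrogens, H8 among them, and a formal minus charge. These two charges sit on neighbouring atoms, and the molecule as a whole is neutral.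

Now the partner, `C/[CH:5]=[N:4]/C`. Its double bond joins C5 to N4. C5 bears a methyl group and one hydrogen, and N4 bears a methyl group and no hydrogen at all. Neither methyl group takes part in a bond change.

Which bonds change, then? H3-N3 breaks and H3-N4 forms, and H3 goes from one nitrogen to the other. B8-H8 breaks and H8-C5 forms, and H8 goes from boron to carbon. In the same step, C5-N4 drops to a single bond.

What is new in the products? In `[BH2:8][NH:3]c1ccc(F)cc1` the formal charges are gone: N3 keeps its ring and one hydrogen, and B8 keeps two hydrogens. In `C[CH2:5][NH:4]C`, N4 now bears the former H3, and C5 now bears two hydrogens, the former H8 among them.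

Barriers from the separated molecules, in electronic energy, in the gas phase, on geometries optimised at B3LYP-D3(BJ)/def2-SVP. 9.8 kcal/mol at B3LYP/def2-SVP, 2.2 kcal/mol at B3LYP-D3(BJ)/def2-SVP: this step's barrier moves by -7.6 kcal/mol between the two. Its class, 44 steps computed alike, has a median of -7.4 kcal/mol for that change, with eight of ten from -8.0 kcal/mol to -6.5 kcal/mol: this step lies inside that span. For a next step of this class computed alike: add the class's median to the barrier at B3LYP/def2-SVP and allow for 0.9 kcal/mol: so near the sum came to the barrier at B3LYP-D3(BJ)/def2-SVP in eight of ten or more of these steps. For this step the sum is 2.4 kcal/mol and the barrier at B3LYP-D3(BJ)/def2-SVP 2.2 kcal/mol: 0.2 kcal/mol apart, within the allowance. On the same geometries the more reliable ωB97M-V/def2-TZVP gives this step a barrier of 9.9 kcal/mol.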